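`COC(=O)[C:8]([C:3](C[Si](C)(C)C)=[CH2:7])=[N+:4]=[N-:5]`

A: The bonds at stake are C7-N5, C3-C8, C7-C3 and C8-N4, all in `COC(=O)[C:8]([C:3](C[Si](C)(C)C)=[CH2:7])=[N+:4]=[N-:5]>>COC(=O)[C:8]1=[C:3](C[Si](C)(C)C)[CH2:7][N:5]=[N:4]1`. C7-N5 is the new bond, C3-C8 rises to a double bond, and C7-C3 and C8-N4 each drop to a single bond.

B: Which atoms end up joined?

A: N5, the end of the diazo group, bonds to C7, the methylene end of the alkene. The drawn product has a five-membered ring of C8, C3, C7, N5 and N4, with the ester group on C8 and the trimethylsilylmethyl group on C3.

A: The step drawn here, read from left to right, is a 1,5-electrocyclisation of a vinyldiazo compound to a 3H-pyrazole.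

B: Where do the structures come from?

A: The saddle point and the minima on both sides were optimised at B3LYP-D3(BJ)/def2-SVP. Every other level is a single point on those geometries.

B: Two questions, then. How high is the barrier at each level, and how far does each level differ from the geometry's own?

A: Unless something else is named, an energy here is an electronic energy at B3LYP-D3(BJ)/def2-SVP in the gas phase, and a barrier is counted from the reactant at its lowest located minimum. For this step the calculation has a barrier in electronic energy above the reactant at its lowest located minimum at B3LYP-D3(BJ)/def2-SVP in the gas phase that comes to 23.3 kcal/mol.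

B: Now keep the functional and change the basis set.

A: That single point has a barrier in electronic energy above the reactant at its lowest located minimum at B3LYP-D3(BJ)/6-31G(d)//B3LYP-D3(BJ)/def2-SVP in the gas phase that comes to 21.3 kcal/mol.

B: And a change of functional on the original basis set?

A: One such single point has a barrier in electronic energy above the reactant at its lowest located minimum at PBE0-D3(BJ)/def2-SVP//B3LYP-D3(BJ)/def2-SVP in the gas phase that comes to 23.3 kcal/mol. A second has a barrier in electronic energy above the reactant at its lowest located minimum at ωB97X-D/def2-SVP//B3LYP-D3(BJ)/def2-SVP in the gas phase that comes to 25.8 kcal/mol.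

B: What about the larger basis sets?

A: The next single point has a barrier in electronic energy above the reactant at its lowest located minimum at ωB97X-D/6-311+G(d,p)//B3LYP-D3(BJ)/def2-SVP in the gas phase that comes to 25.3 kcal/mol. The last level brings a barrier in electronic energy above the reactant at its lowest located minimum at ωB97M-V/def2-TZVP//B3LYP-D3(BJ)/def2-SVP in the gas phase that comes to 25.1 kcal/mol.

B: Where do the two ends of the step lie, level by level?

A: The geometry's own level has a reaction energy of -6.9 kcal/mol in electronic energy between the separate, relaxed molecules of the two sides at B3LYP-D3(BJ)/def2-SVP in the gas phase. Its companion with the other basis set has a reaction energy of -10.7 kcal/mol in electronic energy between the separate, relaxed molecules of the two sides at B3LYP-D3(BJ)/6-31G(d)//B3LYP-D3(BJ)/def2-SVP in the gas phase. The calculation continues with a reaction energy of -11.6 kcal/mol in electronic energy between the separate, relaxed molecules of the two sides at PBE0-D3(BJ)/def2-SVP//B3LYP-D3(BJ)/def2-SVP in the gas phase. Next stands a reaction energy of -12.0 kcal/mol in electronic energy between the separate, relaxed molecules of the two sides at ωB97X-D/def2-SVP//B3LYP-D3(BJ)/def2-SVP in the gas phase. The following level has a reaction energy of -12.9 kcal/mol in electronic energy between the separate, relaxed molecules of the two sides at ωB97X-D/6-311+G(d,p)//B3LYP-D3(BJ)/def2-SVP in the gas phase. The series closes with a reaction energy of -12.9 kcal/mol in electronic energy between the separate, relaxed molecules of the two sides at ωB97M-V/def2-TZVP//B3LYP-D3(BJ)/def2-SVP in the gas phase.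

B: Back to the barrier, then, and to the differences, in that order. What does the basis-set change do?

A: In electronic energy in the gas phase, the change from B3LYP-D3(BJ)/def2-SVP to B3LYP-D3(BJ)/6-31G(d)//B3LYP-D3(BJ)/def2-SVP lowers the barrier, counted from the reactant at its lowest located minimum, by 2.0 kcal/mol.

B: And the first change of functional?

A: In electronic energy in the gas phase, the change from B3LYP-D3(BJ)/def2-SVP to PBE0-D3(BJ)/def2-SVP//B3LYP-D3(BJ)/def2-SVP moves the barrier, counted from the reactant at its lowest located minimum, by 0.0 kcal/mol, which counts as about the same.

B: The second?

A: In electronic energy in the gas phase, the change from B3LYP-D3(BJ)/def2-SVP to ωB97X-D/def2-SVP//B3LYP-D3(BJ)/def2-SVP raises the barrier, counted from the reactant at its lowest located minimum, by 2.5 kcal/mol.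

B: Its larger basis set?

A: In electronic energy in the gas phase, the change from B3LYP-D3(BJ)/def2-SVP to ωB97X-D/6-311+G(d,p)//B3LYP-D3(BJ)/def2-SVP raises the barrier, counted from the reactant at its lowest located minimum, by 2.0 kcal/mol.

B: And the last level?

A: In electronic energy in the gas phase, the change from B3LYP-D3(BJ)/def2-SVP to ωB97M-V/def2-TZVP//B3LYP-D3(BJ)/def2-SVP raises the barrier, counted from the reactant at its lowest located minimum, by 1.8 kcal/mol.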